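Which atoms make up the ring in which the bonds change? The reaction as drawn names them: `N#CC[N:8]=[N+:9]=[N-:7].CC(C)(C)C[C:1]#[CH:2]>>CC(C)(C)C[c:1]1[n:8](CC#N)[n:9][n:7][cH:2]1`. As drawn, from left to right, this step is a 1,3-dipolar cycloaddition of an azide to an alkyne. The azide brings N8, N9 and N7, and the alkyne brings C1 and C2. At the saddle point these reacting atoms form a ring of five atoms. Two bonds form, N8-C1 and N7-C2. N8 carries a methylene that bears the cyano group, C1 carries a methylene that bears a tert-butyl group, and C2 keeps its hydrogen.

What has to be known next? Where was this saddle point found, how high is the barrier at that level, and how far does the number differ at other levels? The saddle point and the minima on both sides were optimised at B3LYP-D3(BJ)/def2-SVP, and every other level named below is a single point on those geometries. For the energies, here the level is B3LYP-D3(BJ)/def2-SVP in the gas phase, energies are told in electronic energy and a barrier is measured from the separated molecules, save where something else is named.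

So how high is the saddle point at the level of its own geometry? The calculation finds a barrier of 12.9 kcal/mol above the separated molecules, in electronic energy at B3LYP-D3(BJ)/def2-SVP in the gas phase. And what lies between the two sides of the step? Here the answer is a -74.8 kcal/mol reaction energy between the separate, relaxed molecules of the two sides, in electronic energy at B3LYP-D3(BJ)/def2-SVP in the gas phase.

What does the step look like with another basis set under the same functional? That question goes to B3LYP-D3(BJ)/def2-TZVP, which brings a barrier of 16.5 kcal/mol above the separated molecules, in electronic energy at B3LYP-D3(BJ)/def2-TZVP//B3LYP-D3(BJ)/def2-SVP in the gas phase. Beside this barrier stands a -66.6 kcal/mol reaction energy between the separate, relaxed molecules of the two sides, in electronic energy at B3LYP-D3(BJ)/def2-TZVP//B3LYP-D3(BJ)/def2-SVP in the gas phase. How large is the shift against the geometry's own level? Going from B3LYP-D3(BJ)/def2-SVP to B3LYP-D3(BJ)/def2-TZVP//B3LYP-D3(BJ)/def2-SVP, in electronic energy in the gas phase, raises the barrier, counted from the separated molecules, by 3.6 kcal/mol.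

The sceptic now asks the same questions of M06-2X/def2-TZVP. The single point on these geometries comes to a barrier of 21.8 kcal/mol above the separated molecules, in electronic energy at M06-2X/def2-TZVP//B3LYP-D3(BJ)/def2-SVP in the gas phase. For the two sides it comes to a -70.4 kcal/mol reaction energy between the separate, relaxed molecules of the two sides, in electronic energy at M06-2X/def2-TZVP//B3LYP-D3(BJ)/def2-SVP in the gas phase. And the shift? Going from B3LYP-D3(BJ)/def2-SVP to M06-2X/def2-TZVP//B3LYP-D3(BJ)/def2-SVP, in electronic energy in the gas phase, raises the barrier, counted from the separated molecules, by 8.9 kcal/mol.

One level remains to be checked, ωB97M-V/def2-TZVP. Its single point yields a barrier of 18.8 kcal/mol above the separated molecules, in electronic energy at ωB97M-V/def2-TZVP//B3LYP-D3(BJ)/def2-SVP in the gas phase. Its figure for the two sides is a -73.9 kcal/mol reaction energy between the separate, relaxed molecules of the two sides, in electronic energy at ωB97M-V/def2-TZVP//B3LYP-D3(BJ)/def2-SVP in the gas phase. What is left to ask is the shift at this last level. Going from B3LYP-D3(BJ)/def2-SVP to ωB97M-V/def2-TZVP//B3LYP-D3(BJ)/def2-SVP, in electronic energy in the gas phase, raises the barrier, counted from the separated molecules, by 5.9 kcal/mol.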